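`CC[N:1]=[N+:3]=[N-:5].COC(=O)C[C:4]#[C:6]C`

Let us look at what is on the board. The azide carries an ethyl group on N1, and its chain runs through N3 to the terminal N5, with the formal positive charge on N3 and the formal negative charge on N5. The alkyne has a carbon group at each end: C6 bears a methyl group, and C4 bears a methylene group that leads on to the methyl ester, so that methylene stands between C4 and the ester group. We write the step like this: `CC[N:1]=[N+:3]=[N-:5].COC(=O)C[C:4]#[C:6]C>>CC[n:1]1[n:3][n:5][c:6](C)[c:4]1CC(=O)OC`.

The step drawn here, read from left to right, is a 1,3-dipolar cycloaddition of an azide to an alkyne.

Reading across the arrow, N1 joins C4 and N5 joins C6, so two bonds form. The product has a five-membered ring. In that ring N1 keeps its ethyl group, C4 next to it keeps the methylene and the ester group, and C6 next to N5 keeps the methyl group. N3 stands between N1 and N5. We also keep N1-N3, N3-N5 and C4-C6 in view, as bonds of the new ring.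

Now we want numbers, and they come from a calculation. In it, barriers are counted from the complex of the two partners; unless something else is named they are given in electronic energy, in the gas phase, at B3LYP-D3(BJ)/def2-SVP. By bond order is meant the Wiberg bond order in the IAO basis, by charge the IAO charge.

We start with the gap between N1 and C4 and the gap between N5 and C6. Along the path, at 4% of the stretch of the path in which the bonds change the electronic energy at B3LYP-D3(BJ)/def2-SVP in the gas phase is 15.7 kcal/mol above the complex of the two partners, with N1-C4 at 2.47 Å (bond order 0.08), N5-C6 at 2.47 Å (0.08).

How high does the path go from the complex? The climb comes out as a 22.1 kcal/mol barrier in electronic energy above the complex of the two partners at B3LYP-D3(BJ)/def2-SVP in the gas phase, and beside it stands a 25.5 kcal/mol barrier in electronic energy above the complex of the two partners at ωB97M-V/def2-TZVP//B3LYP-D3(BJ)/def2-SVP in the gas phase.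

Where does the transition state lie? The transition state lies at 29% of the stretch of the path in which the bonds change.

And how far have the two forming bonds come there? The two forming bonds have made 22% of their change in bond order at the transition state, on average: by that measure (under 40% early, over 60% late) it is early; where it lies on the way, in per cent of the stretch, is another measure. The path runs in one stage.

We turn once more to the gap between N1 and C4 and the gap between N5 and C6. Here, at 96% of the stretch of the path in which the bonds change the electronic energy at B3LYP-D3(BJ)/def2-SVP in the gas phase is 49.3 kcal/mol below the complex of the two partners, with N1-C4 at 1.47 Å (bond order 1.14), N5-C6 at 1.40 Å (1.26). From the point at 96% of that stretch the energy has 17.2 kcal/mol yet to fall to the minimum at the product end of the path. For the step as drawn, the calculation gives a reaction energy in electronic energy between the minima at the two ends of the path at B3LYP-D3(BJ)/def2-SVP in the gas phase that comes to -66.5 kcal/mol.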